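Here is today's step on the board, and keep your eyes on it: `C[C:4](c1cccc([N+](=O)[O-])c1)=[CH2:6].C[C:3](=[O:5])[O:10][OH:9]>>C[C@:4]1(c2cccc([N+](=O)[O-])c2)[CH2:6][O:9]1.C[C:3]([OH:5])=[O:10]`. On seeing these structures the forecaster thought at once of O9 passing over to the double bond. The step drawn here, read from left to right, is an epoxidation of an alkene by a peracid (the Prilezhaev reaction). Partner A is `[CH2:6]=[C:4](C)c1cccc([N+](=O)[O-])c1`, which bears C4 and C6, and partner B is `C[C:3](=[O:5])[O:10][OH:9]`, which bears H9, C3, O5, O9 and O10.

Read the drawing with me. C4 and C6 are the two ends of the double bond of partner A, and C4 carries a methyl group and an aryl ring with a nitro group in the meta position. In partner B, O9 bears H9 and is joined to O10, and O10 sits on the carbonyl carbon C3, which also bears O5. Which bonds must change? C6-O9 and C4-O9 form, H9-O5 forms, and O9-O10 and O9-H9 break.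

What would a forecaster do with only this drawing? The forecaster expected an unsymmetrical saddle point with O9 closer to C6 than to C4. It reasoned that C4-O9 would stay quite long at that point. The forecaster thought the breaking of O9-O10 would lag behind the approach of the oxygen. The forecaster concluded that the transition state should be early for an exothermic oxygen transfer. And the barrier? The forecaster reasoned that the nitro group would draw electron density out of the double bond. That should make partner A a poorer nucleophile toward the peracid oxygen. The forecaster concluded that the barrier should come out a bit raised by that withdrawal.

Now to the calculation. It locates a saddle point with a single imaginary frequency of 464i cm-1, and the path has a single stage. Where does O9 stand there? Set the scale: the product end has C6-O9 measuring 1.42 Å at the product end of the path and C4-O9 measuring 1.43 Å. At the saddle point itself you find C6-O9 measuring 1.92 Å at the transition state and C4-O9 measuring 2.29 Å. The forecast of 2.20 Å for C4-O9 is 0.09 Å shorter than the calculated value and counts as a hit.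

Turn to the peroxide link. It opens at O9-O10 measuring 1.43 Å at the reactant end of the path, and the saddle point has O9-O10 measuring 1.83 Å at the transition state. The forecast of 1.85 Å for O9-O10 is 0.02 Å longer than the calculated value and counts as a hit.

What is H9 doing meanwhile? H9-O5 at the transition state, 1.63 Å, is longer than O9-H9, 1.01 Å, and along the path H9-O5 and O9-H9 change together. Which bonds carry the motion across the saddle? Of the stretching of the several forming and breaking bonds in the imaginary mode, C6-O9 makes up 46%, and of the stretching of the several forming and breaking bonds in the imaginary mode, O9-O10 makes up 33%.

Now a yardstick. Bond orders are Wiberg bond orders in the IAO basis and charges are IAO charges, at B3LYP-D3(BJ)/def2-SVP. How far has each bond come? C6-O9 has covered 43% of the way to its product bond order at the transition state, and O9-O10 has covered 48% of the way to its product bond order. Look at the other carbon: C4-O9 has covered 21% of the way to its product bond order. By these bond orders, the guess that the breaking of O9-O10 would lag behind the approach of the oxygen does not hold. On the hydrogen side, H9-O5 has covered 12% of the way to its product bond order, and O9-H9 has covered 9% of the way to its product bond order. The several forming and breaking bonds have made 27% of their change in bond order on average, and you can add a synchronicity of 0.65 at the transition state to that account. The blind forecast that the transition state would be early holds: the saddle point is early.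

What does this geometry cost? Unless something else is named, an energy here is an electronic energy at ωB97M-V/def2-TZVP on geometries from B3LYP-D3(BJ)/def2-SVP in the gas phase, and a barrier is counted from the complex of the two partners. In the deformation of the two molecules, the electronic distortion energy of partner B at B3LYP-D3(BJ)/def2-SVP in the gas phase, 26.3 kcal/mol, is larger than that of partner A, 2.4 kcal/mol. Against that stands an electronic interaction energy of -16.9 kcal/mol between the two distorted partners at the transition state at B3LYP-D3(BJ)/def2-SVP in the gas phase. Across the whole path the calculation reports a reaction energy in electronic energy between the minima at the two ends of the path at ωB97M-V/def2-TZVP//B3LYP-D3(BJ)/def2-SVP in the gas phase that comes to -52.3 kcal/mol. How high is the climb, then? The barrier in electronic energy above the complex of the two partners in the gas phase, always with the saddle point and the minima on both sides as optimised at B3LYP-D3(BJ)/def2-SVP, comes to 21.9 kcal/mol at B3LYP-D3(BJ)/def2-SVP, 19.6 kcal/mol at B3LYP-D3(BJ)/def2-TZVP, 34.7 kcal/mol at M06-2X/6-31G(d), 24.8 kcal/mol at PBE0-D3(BJ)/def2-SVP and 31.3 kcal/mol at ωB97M-V/def2-TZVP. The blind forecast of 16.0 kcal/mol for the barrier in electronic energy above the complex of the two partners at ωB97M-V/def2-TZVP//B3LYP-D3(BJ)/def2-SVP in the gas phase lies 15.3 kcal/mol under the calculated value.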